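The groups on the reacting atoms can be read off `CC(C)/[CH:7]=[S+:4]/[O-:2].C/[CH:9]=[CH:1]/C=O>>CC(C)[C@@H:7]1[S:4][O:2][C@H:9](C)[C@H:1]1C=O`. An isopropyl group sits on C7, which is double-bonded to S4, and S4 carries O2. In the other partner, a methyl group sits on C9 and a formyl group on C1, the two ends of a carbon-carbon double bond.

The step drawn here, read from left to right, is a 1,3-dipolar cycloaddition of a sulfine (a thiocarbonyl oxide) to an alkene.

Which bonds change? Two new bonds form, C7-C1 and O2-C9, and the product holds a ring of five atoms. C7-S4 drops to a single bond, and so does C1-C9.

What barrier should one expect from these structures alone? The forecaster reasoned that the formyl group would leave C9 the more electron-poor carbon of the alkene. It reasoned that joining C7 to C1 and O2 to C9 would be a poorer electronic match than the opposite orientation and would raise the barrier, but it was probably mistaken about the match, since the oxygen is usually taken as the nucleophilic end of a sulfine and so suits the electron-poor C9. The forecaster expected a barrier in the range of a dipole of moderate reactivity adding to an activated alkene.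

How much energy should the step release? The forecaster reasoned that trading two pi bonds for two sigma bonds would pay well. It expected the weak sulfur-oxygen single bond and the lost conjugation of the formyl group to take back part of that gain. It concluded that the step should still be clearly favourable.

How high is the saddle point? Energies are given in electronic energy at ωB97M-V/def2-TZVP//B3LYP-D3(BJ)/def2-SVP in the gas phase, unless something else is named, and a barrier is counted from the separated molecules. On that count the calculation finds a barrier of 15.7 kcal/mol in electronic energy above the separated molecules at ωB97M-V/def2-TZVP//B3LYP-D3(BJ)/def2-SVP in the gas phase. The blind forecast of 16.0 kcal/mol for the barrier in electronic energy above the separated molecules at ωB97M-V/def2-TZVP//B3LYP-D3(BJ)/def2-SVP in the gas phase was 0.3 kcal/mol too high, which counts as a hit.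

What does the kind of energy do to this figure? With zero-point energy, the saddle point comes out at a barrier of 17.4 kcal/mol in electronic energy with zero-point energy above the separated molecules at ωB97M-V/def2-TZVP//B3LYP-D3(BJ)/def2-SVP in the gas phase. Enthalpy places it at a barrier of 16.6 kcal/mol in enthalpy above the separated molecules at ωB97M-V/def2-TZVP//B3LYP-D3(BJ)/def2-SVP in the gas phase. The harmonic treatment shows a barrier of 30.8 kcal/mol in free energy (harmonic, 1 atm) above the separated molecules at ωB97M-V/def2-TZVP//B3LYP-D3(BJ)/def2-SVP in the gas phase. With low modes after Grimme, the count reaches a barrier of 31.3 kcal/mol in free energy (low modes after Grimme, 1 atm) above the separated molecules at ωB97M-V/def2-TZVP//B3LYP-D3(BJ)/def2-SVP in the gas phase.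

The standard state of a free energy for dissolved molecules fixes the concentration of each species at molar strength, in place of a fixed pressure. In that standard state the harmonic treatment gives a barrier of 28.9 kcal/mol in free energy (harmonic, 1 M) above the separated molecules at ωB97M-V/def2-TZVP//B3LYP-D3(BJ)/def2-SVP in the gas phase. The low modes after Grimme then give a barrier of 29.4 kcal/mol in free energy (low modes after Grimme, 1 M) above the separated molecules at ωB97M-V/def2-TZVP//B3LYP-D3(BJ)/def2-SVP in the gas phase.

Where else can the count start? The calculation also arrives at a barrier of 21.5 kcal/mol in electronic energy above the complex of the two partners at ωB97M-V/def2-TZVP//B3LYP-D3(BJ)/def2-SVP in the gas phase. The same zero carries a barrier of 25.5 kcal/mol in free energy (harmonic, 1 atm) above the complex of the two partners at ωB97M-V/def2-TZVP//B3LYP-D3(BJ)/def2-SVP in the gas phase. Counted from the complex of the two partners the barrier in electronic energy at B3LYP-D3(BJ)/def2-SVP in the gas phase is 9.7 kcal/mol higher than counted from the separated molecules. Keep basis-set superposition in mind: with a double-zeta basis, partners that sit close use each other's basis functions, so the complex and the saddle point both come out a few kcal/mol too low relative to the separated molecules.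

Where does the step lead? The path ends with a reaction energy of -25.2 kcal/mol in electronic energy between the minima at the two ends of the path at ωB97M-V/def2-TZVP//B3LYP-D3(BJ)/def2-SVP in the gas phase. The geometry method gives a reaction energy of -29.0 kcal/mol in electronic energy between the minima at the two ends of the path at B3LYP-D3(BJ)/def2-SVP in the gas phase. The relaxed molecules show a reaction energy of -33.6 kcal/mol in electronic energy between the separate, relaxed molecules of the two sides at ωB97M-V/def2-TZVP//B3LYP-D3(BJ)/def2-SVP in the gas phase. The blind forecast of -25.0 kcal/mol for the reaction energy in electronic energy between the separate, relaxed molecules of the two sides at ωB97M-V/def2-TZVP//B3LYP-D3(BJ)/def2-SVP in the gas phase was 8.6 kcal/mol too high.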